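The bonds to be made and broken can be read from the reaction as drawn: `C[C:7]#[N+:3][C-:1](C1OCCO1)[CH:6]=[CH2:9]>>C[C:7]1=[N:3][C:1](C2OCCO2)=[CH:6][CH2:9]1`. As drawn, from left to right, this step is a 1,5-electrocyclisation of a C-vinyl nitrile ylide. One bond is new on the product side, C7-C9, and no bond is gone. The reactant is an open chain that carries two formal charges, positive on N3 and negative on C1. C7 is triply bonded to N3 and bears a methyl group. C1 is singly bonded to N3 and has two further substituents. One is the vinyl group made up of C6, which carries one hydrogen, and C9, a methylene end with two hydrogens. The other is a dioxolane group, attached through the carbon that stands between its two oxygens. That group is a saturated five-membered ring. The product is neutral, and its new ring has five members, four carbons and one nitrogen. The new bond joins C7 to the methylene carbon C9. C7-N3 is a double bond on the product side. C6-C9 drops to a single bond, and C1-C6 rises to a double bond. A reaction energy is the difference between the reactant and the product, each at its lowest located minimum; electronic energies in the gas phase are used throughout; one set of geometries, optimised at B3LYP-D3(BJ)/def2-SVP, serves both levels. From B3LYP-D3(BJ)/def2-SVP to B3LYP-D3(BJ)/def2-TZVP this step's reaction energy goes from -41.7 kcal/mol to -41.1 kcal/mol; that is a shift of +0.6 kcal/mol. In this class, with 99 steps counted, the shift has its median at +1.2 kcal/mol; +0.6 kcal/mol to +1.9 kcal/mol holds eight of ten; this step is among those counted and lies at the lower end of that span. On a further step of the class, the class's rule gives that step's reaction energy at B3LYP-D3(BJ)/def2-TZVP as the one at B3LYP-D3(BJ)/def2-SVP plus 1.2 kcal/mol, usually to within 0.7 kcal/mol, as far as that span reaches from the median; it is the shift's spread that the margin measures: how near either level comes to the true value is another matter. Worked on this step, -41.7 kcal/mol plus 1.2 kcal/mol makes -40.5 kcal/mol; the calculation at B3LYP-D3(BJ)/def2-TZVP has -41.1 kcal/mol; the two values lie 0.6 kcal/mol apart, inside the margin.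

How often such an estimate holds was counted on some computed cases of the class; for further cases it may hold less often.

This step's reaction energy is better taken from ωB97M-V/def2-TZVP, which on the same geometries gives -51.3 kcal/mol.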